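Start with what is drawn. The diene `CO[C:3]1=[CH:2][CH:5]=[CH:9]C1` is a five-membered ring with a methoxy group on C3, one end of the diene unit C3, C2, C5, C9; the other end, C9, bears only hydrogen. The partner `[CH2:1]=[CH:6]C#N` has its cyano group on C6, and C1 is a plain methylene end. In the product `CO[C@@:3]12[CH:2]=[CH:5][C@@H:9]([CH2:1][C@@H:6]1C#N)C2` C3-C6 forms and C9-C1 forms. C2-C5 rises to a double bond. C3-C2 drops to a single bond, C5-C9 drops to a single bond, and C6-C1 drops to a single bond. The reacting atoms make a ring of six at the transition state, and the path treated is the exo one.

The forecaster reasoned that the methoxy group pushes electrons into the diene and that the cyano group pulls them out of the alkene. It reasoned that this pairing should suit the two partners to each other. The forecaster thought that a diene tied into a ring is already in the shape it needs, so the climb should be an easy one. For the reaction energy the forecaster argued that two new single bonds are bought with two pi bonds, so the product should lie below the starting materials by a wide margin.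

Before any energy, the convention: barriers are counted from the separated molecules; unless something else is named they are given in electronic energy, in the gas phase, at ωB97M-V/def2-TZVP//B3LYP-D3(BJ)/def2-SVP. For this saddle point the calculation finds a barrier of 12.8 kcal/mol in electronic energy above the separated molecules at ωB97M-V/def2-TZVP//B3LYP-D3(BJ)/def2-SVP in the gas phase. The blind forecast of 13.0 kcal/mol for the barrier in electronic energy above the separated molecules at ωB97M-V/def2-TZVP//B3LYP-D3(BJ)/def2-SVP in the gas phase lies 0.2 kcal/mol over the calculated value and counts as a hit. On the energy of the whole step, the blind forecast of -32.0 kcal/mol for the reaction energy in electronic energy between the separate, relaxed molecules of the two sides at ωB97M-V/def2-TZVP//B3LYP-D3(BJ)/def2-SVP in the gas phase lies 3.9 kcal/mol under the calculated value.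

That figure is only one way of quoting the same saddle point. With the vibrations at rest included, the result is a barrier of 14.6 kcal/mol in electronic energy with zero-point energy above the separated molecules at ωB97M-V/def2-TZVP//B3LYP-D3(BJ)/def2-SVP in the gas phase. The enthalpy of activation is the heat content of the transition state minus that of the starting materials, thermal energy included. Here it comes out as a barrier of 13.9 kcal/mol in enthalpy above the separated molecules at ωB97M-V/def2-TZVP//B3LYP-D3(BJ)/def2-SVP in the gas phase. The next kind is free energy, where the computed value is a barrier of 27.3 kcal/mol in free energy (harmonic, 1 atm) above the separated molecules at ωB97M-V/def2-TZVP//B3LYP-D3(BJ)/def2-SVP in the gas phase. Treating the soft vibrations differently leads to a barrier of 27.7 kcal/mol in free energy (low modes after Grimme, 1 atm) above the separated molecules at ωB97M-V/def2-TZVP//B3LYP-D3(BJ)/def2-SVP in the gas phase. Changing the standard state of the harmonic value leaves a barrier of 25.4 kcal/mol in free energy (harmonic, 1 M) above the separated molecules at ωB97M-V/def2-TZVP//B3LYP-D3(BJ)/def2-SVP in the gas phase.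

The other question is where the count starts. The two molecules form a complex on the way in, and from there the optimised structures yield a barrier of 18.6 kcal/mol in electronic energy above the complex of the two partners at ωB97M-V/def2-TZVP//B3LYP-D3(BJ)/def2-SVP in the gas phase. In free energy the same starting point has a barrier of 22.3 kcal/mol in free energy (harmonic, 1 M) above the complex of the two partners at ωB97M-V/def2-TZVP//B3LYP-D3(BJ)/def2-SVP in the gas phase.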